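`C/[N+:4]([CH2-:9])=[CH:6]/[C:5](C)=O.C[CH:8]=[CH2:2]>>C[N:4]1[CH2:9][CH2:2][C@H:8](C)[C@H:6]1[C:5](C)=O`

`CC/[CH:6]=[N+:4](/C)[CH2-:9].C[CH:8]=[CH2:2]>>CC[C@H:6]1[N:4](C)[CH2:9][CH2:2][C@@H:8]1C`

Taken from left to right as drawn, the one reaction is a 1,3-dipolar cycloaddition of an azomethine ylide to an alkene and so is the other.

The acetyl member and the ethyl member share propene on the left-hand side, and in each the second molecule is an azomethine ylide built on the chain of C9, N4 and C6. In this chain N4 carries a methyl group and the positive formal charge, C9 is a methylene carbon with the negative formal charge, and C6 is a carbon with one hydrogen, doubly bonded to N4. In propene, C8 bears the methyl group and is doubly bonded to the terminal carbon C2. The right-hand side of each reaction holds one molecule: a five-membered ring of N4, C9, C2, C8 and C6, free of formal charges, with C6 and C8 drawn as stereocentres. Two bonds form, C6-C8 and C9-C2. C8-C2 drops to a single bond, and C6-N4 drops to a single bond as well. The one group that is changed is the group on C6: an acetyl group, attached through its carbonyl carbon C5, in the acetyl member, and an ethyl group in the ethyl member. On both sides of each reaction this group stands directly on C6, an atom whose bonds change.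

The same structures, those optimised in the gas phase, are used in both media; the four reaction energies are electronic energies, computed at B3LYP-D3(BJ)/def2-SVP; for both members the reaction energy is taken between the separate, relaxed molecules of the two sides, right-hand side less left-hand side; lower means more negative or less positive, and a lower member is named only where the two differ by more than 1.0 kcal/mol.

The reaction energies in the gas phase are -51.2 kcal/mol (the acetyl member) and -66.8 kcal/mol (the ethyl member), so that the ethyl member lies 15.6 kcal/mol lower.

In a conductor-like polarizable continuum model of toluene the acetyl member shows a reaction energy of -48.9 kcal/mol, the ethyl member one of -65.4 kcal/mol; the difference comes to 16.5 kcal/mol, and the lower value belongs to the ethyl member.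

The difference, the ethyl member's reaction energy less the acetyl member's, is what a formal exchange would cost or give: the ethyl member's reaction forwards together with the acetyl member's backwards.

On going from the gas phase to the conductor-like model of toluene the reaction energy of the acetyl member shifts by +2.3 kcal/mol, the one of the ethyl member by +1.4 kcal/mol; the difference was -15.6 kcal/mol and becomes -16.5 kcal/mol: a change of 0.9 kcal/mol.

The count for this class covers 381 pairs built from 354 reactions: a reaction energy shifts by 2.3 kcal/mol in the median, a difference by 0.3 kcal/mol (sizes only); eight in ten differences change by 0.5 kcal/mol at most; ranking is possible in the gas phase for 298 pairs: in the conductor-like model of toluene the ranking comes out the same in 288, opposite in none, too close to call in 10; that count includes this pair.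

On a further pair from this class, no correction is applied: the difference in the gas phase is taken over in the conductor-like model of toluene, and eight times out of ten that misses by 0.5 kcal/mol or less; the ranking is kept in 288 of 298 ranked pairs; the 0.3 kcal/mol of a difference compares with 2.3 kcal/mol for a reaction energy on its own: at least double; the counts compare one setting with the other and give no verdict on the continuum model.

This pair's own difference changes by 0.9 kcal/mol between the two settings, outside the rule's 0.5 kcal/mol; the ethyl member stays the lower member, in the gas phase and in the conductor-like model of toluene.

How often such an estimate holds was counted on some computed cases of the class; for further cases it may hold less often.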